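Student: What does the count of molecules on each side tell me about the correction between the two reaction energies of a step like this one, and what does its class add?

Tutor: Start with the drawing, where the groups at the reacting atoms can be read off: `O=c1o[cH:4][cH:6][cH:7][c:1]1C(F)(F)F.CS[C:2]#[C:8]C>>CS[C:2]1=[C:8](C)[C@@H:4]2OC(=O)[C@@:1]1(C(F)(F)F)[CH:7]=[CH:6]2`. The step drawn here, read from left to right, is a Diels-Alder reaction of a 2-pyrone with an alkyne. On the left stand two molecules. The pyrone is a six-membered lactone ring. In it, C1 carries the trifluoromethyl group and stands next to the lactone carbonyl carbon, while C4 carries a hydrogen and is bonded to the ring oxygen. The alkyne has a methylthio group on C2 and a methyl group on C8, with the triple bond C2-C8 between them. On the right stands one molecule, a bicyclic lactone. Two bonds are new there: C1-C2 links the pyrone to the methylthio end of the alkyne, and C4-C8 links the pyrone to the methyl end. No bond is gone outright; the other changes are changes of order. Written with localised double bonds, the pyrone has double bonds at C1-C7 and C6-C4 and a single bond at C7-C6. On the product side, C1-C7 drops to a single bond, C6-C4 drops to a single bond, and C7-C6 rises to a double bond. C2-C8, triple in the alkyne, is a double bond in the product. C1 and C4 are the bridgeheads of the product, each drawn with a defined configuration.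

Geometries, harmonic frequencies and energies are all computed at B3LYP-D3(BJ)/def2-SVP in the gas phase; in this class two molecules become one; each reaction energy is the difference between the separate, relaxed molecules of the two sides: what the product side has, less what the reactant side has; free energies are for ideal gases at 298.15 K, each species at 1 atm. The correction of this step is +19.3 kcal/mol: its reaction energy is -35.7 kcal/mol in electronic energy and -16.4 kcal/mol in free energy. Two molecules end as one, so free motion has turned into vibration: the entropy term alone comes to +17.1 kcal/mol; zero-point energy and thermal enthalpy make up the other +2.2 kcal/mol of the correction. For the 22,021 computed steps of whatever class in which two molecules become one, the largest with 28 non-hydrogen atoms, +18.1 kcal/mol is the median correction, and from +16.1 kcal/mol to +19.7 kcal/mol lie four in five; for a similar step of a class not counted here: add 18.1 kcal/mol to its electronic reaction energy; margin 2.0 kcal/mol. That margin comes from the classes counted, most of them cycloadditions, and does not hold for every class: many steps that join two molecules add only about 15 kcal/mol. Among 389 counted steps of this class the median correction is +18.1 kcal/mol; +16.6 kcal/mol to +18.9 kcal/mol holds four in five; the step told here stands over that range. For a further step of the class: add 18.1 kcal/mol to its electronic reaction energy to obtain the one in free energy; margin 1.5 kcal/mol, that range's farthest reach from its median; neither margin says how accurate a reaction energy is at this level: each measures the spread of the correction. Worked on this step, the rule by the count of molecules gives -17.6 kcal/mol; computed: -16.4 kcal/mol; 1.2 kcal/mol apart, inside the count's margin of 2.0 kcal/mol. Worked with the class's median, -35.7 kcal/mol plus 18.1 kcal/mol comes to -17.6 kcal/mol, 1.2 kcal/mol from the computed -16.4 kcal/mol, inside the class's margin of 1.5 kcal/mol; on this step neither rule is the closer; since the class's margin is the longer side of the class's range, a step beyond the end nearer the median can still lie inside that margin.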